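The question is what barrier each of two kinds of calculation gives on one set of geometries for the step `C#C/[CH:9]=[CH:6]\[C:5](C)(C)[CH2:3][CH3:1]>>C#C[CH2:9][CH:6]=[C:5](C)C.[CH2:1]=[CH2:3]`, whether the step goes with its class, and what allowance belongs to a next step of that class. The bonds to be made and broken are these: C9-H1 has to be made, and C1-H1 and C5-C3 have to be broken. The steps classed with this one are steps that start from one molecule, taken from two public data sets and computed anew; they share one pattern of bonds with it: a carbon-hydrogen bond forms, a carbon-carbon bond breaks, a carbon-hydrogen bond breaks, two carbon-carbon single bonds become double bonds and a carbon-carbon double bond becomes a single bond. Of a structure only the changing bonds, and which of them have an atom in common, decide on membership; 10 non-hydrogen atoms is the largest member's size. The reactant `C#C/[CH:9]=[CH:6]\[C:5](C)(C)[CH2:3][CH3:1]` is a single open-chain hydrocarbon with a terminal alkyne joined to C9, and C9 is doubly bonded to C6. The alkyne and C5 stand cis across that double bond, and C9 and C6 each carry one hydrogen. C5 is a quaternary carbon bearing C6, two methyl groups and the ethyl group made of the methylene C3 and the methyl carbon C1. H1 is one of the three hydrogens on C1. In the step C5-C6 rises to a double bond, C6-C9 drops to a single bond and C3-C1 rises to a double bond. Two molecules result. C1 and C3 leave as ethene, `C=C`. In `C#C[CH2:9][CH:6]=[C:5](C)C`, C9 is a methylene carrying the alkyne, and the new double bond joins C6 to C5, which now bears only its two methyl groups besides C6. The geometries come from B3LYP-D3(BJ)/def2-SVP; the barriers, electronic energies in the gas phase, count from the minimum at the reactant end of the path. This step's barrier reads 55.2 kcal/mol at B3LYP-D3(BJ)/def2-SVP and 62.0 kcal/mol at ωB97M-V/def2-TZVP, a move by +6.8 kcal/mol. The class's own record, 50 steps computed alike: a median move of +6.9 kcal/mol, eight of ten from +5.2 kcal/mol to +10.1 kcal/mol: this step lies inside that span. For a next step computed alike expect the barrier at ωB97M-V/def2-TZVP within 3.2 kcal/mol of its barrier at B3LYP-D3(BJ)/def2-SVP plus the class's median: eight of ten or more of the counted steps lay inside. With nothing added this step's barrier at B3LYP-D3(BJ)/def2-SVP lies 6.8 kcal/mol from the one at ωB97M-V/def2-TZVP; the class's median brings it to 62.1 kcal/mol, which is 0.1 kcal/mol off: within the allowance. The 50 steps counted include this step.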